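Question: for the ring closure `[H]/[N:4]=[C:7](\C)[CH:6]=[C:1]=[NH:9]>>C[c:7]1[nH:4][nH+:9][c-:1][cH:6]1`, how high is the barrier, how long is the new nitrogen-nitrogen bond at the saddle point, and where on the path does that saddle point lie?

The forecaster could see the two drawn structures, the list of bonds that change, and the method and medium of the question. It could see no energy, no distance and no bond order. The open chain `[H]/[N:4]=[C:7](\C)[CH:6]=[C:1]=[NH:9]` runs from the imine nitrogen N4 through C7, which bears the methyl group, then through C6 and C1 to the terminal nitrogen N9. C1 stands in the middle of two cumulated double bonds. In the product `C[c:7]1[cH:6][c-:1][nH+:9][nH:4]1` these atoms make a ring of five as drawn, with a formal negative charge on C1 and a formal positive charge on N9. N4-N9 forms, and that is the only bond drawn new.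

From these structures the forecaster reasoned that the lone pair on N4 attacks N9 while C1 takes up the electron density. It reasoned that the separation of charge in the product should be costly without a surrounding medium. The forecaster concluded that the transition state would therefore lie late, and it pictured the nitrogen-nitrogen bond as already developed there. For the barrier the forecaster argued that three costs should come on top of an ordinary closure. It expected the cumulated unit to have to bend at C1 toward the ring angle. It expected the lone pairs on the two nitrogens to repel each other on approach. It expected the charge separation to count against the closure as well. For the distance the forecaster thought that N4-N9 should be tighter than in a first approach, yet it expected the contact to remain somewhat stretched against the final bond.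

Now the geometry of the optimised saddle point, where the reacting atoms form a ring of five atoms. The vibrational analysis shows a single imaginary frequency of 492i cm-1, and the path runs in one stage. The closing contact appears as N4-N9 measuring 1.83 Å at the transition state. The forecast of 1.90 Å for N4-N9 was 0.07 Å too long, which counts as a hit. For scale, the calculation has N4-N9 measuring 1.39 Å at the product end of the path.

How far have the bonds come at that point? A word on terms: by bond order is meant the Wiberg bond order in the IAO basis, by charge the IAO charge, at B3LYP-D3(BJ)/def2-SVP. The new bond shows a bond order of 0.52 for N4-N9 at the transition state, and N4-N9 has made 50% of its change in bond order. Around the chain, the saddle point carries a bond order of 1.52 for C7-N4, a bond order of 1.31 for C7-C6 and a bond order of 1.44 for C6-C1. The remaining link of the cumulated unit has a bond order of 1.83 for N9-C1. The two nitrogens can also be followed by charge. The path starts with N4 with a charge of -0.46 e at the reactant end of the path and N9 with a charge of -0.35 e. At the top stand N4 with a charge of -0.37 e at the transition state and N9 with a charge of -0.19 e. On the place of the saddle point along the path: the blind forecast that the transition state would be late does not hold: the saddle point is central.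

What remains is the energy, and its convention is this: what follows is electronic energy at ωB97M-V/def2-TZVP on geometries from B3LYP-D3(BJ)/def2-SVP in the gas phase wherever nothing else is named, with each barrier counted from the minimum at the reactant end of the path. Across the whole step the calculation finds a reaction energy of 22.6 kcal/mol in electronic energy between the minima at the two ends of the path at ωB97M-V/def2-TZVP//B3LYP-D3(BJ)/def2-SVP in the gas phase. Two other functionals were applied to the same geometries. One yields a barrier in electronic energy above the minimum at the reactant end of the path at B3LYP-D3(BJ)/def2-SVP in the gas phase that comes to 35.1 kcal/mol. The other yields a barrier in electronic energy above the minimum at the reactant end of the path at M06-2X/def2-TZVP//B3LYP-D3(BJ)/def2-SVP in the gas phase that comes to 41.2 kcal/mol. The value the question asks for is a barrier in electronic energy above the minimum at the reactant end of the path at ωB97M-V/def2-TZVP//B3LYP-D3(BJ)/def2-SVP in the gas phase that comes to 39.3 kcal/mol. As to the height of the climb, the blind forecast of 32.0 kcal/mol for the barrier in electronic energy above the minimum at the reactant end of the path at ωB97M-V/def2-TZVP//B3LYP-D3(BJ)/def2-SVP in the gas phase was 7.3 kcal/mol too low.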